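Two bonds have to be made in `COC(=O)C[N:9]=[N+:1]=[N-:3].C[C:7](C=O)=[CH2:6]>>COC(=O)C[N:9]1[N:1]=[N:3][C@@:7](C)(C=O)[CH2:6]1`, N9-C6 and N3-C7, and none has to break as drawn. N9-N1 drops to a single bond and C6-C7 drops to a single bond. The step drawn here, read from left to right, is a 1,3-dipolar cycloaddition of an azide to an alkene. C6 is the methylene end of the alkene, C7 carries the methyl group and the aldehyde group, and N9 carries the chain with the ester group. In the product N9, N1, N3, C7 and C6 make up a ring of five atoms.

The saddle point and the minima on both sides were optimised at B3LYP-D3(BJ)/def2-SVP in the gas phase; every other level here is a single point on those geometries. At that saddle point the reacting atoms form a ring of five atoms, and the structure is s-cis: the non-reacting carbonyl group on C7 has its oxygen on the same side of its bond to C7 as the double bond C6-C7.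

How high does the saddle point stand above the two separated molecules? How much energy lies between the two sides? And how far do those numbers differ from level to level?

Unless something else is named, an energy here is an electronic energy at B3LYP-D3(BJ)/def2-SVP in the gas phase and a barrier is counted from the separated molecules. For this step the calculation gives a barrier of 9.6 kcal/mol in electronic energy above the separated molecules at B3LYP-D3(BJ)/def2-SVP in the gas phase. Alongside it stands a reaction energy that comes to -26.7 kcal/mol in electronic energy between the separate, relaxed molecules of the two sides at B3LYP-D3(BJ)/def2-SVP in the gas phase.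

Now the first single point, B3LYP/6-31G(d). On the same structures it brings a barrier of 18.0 kcal/mol in electronic energy above the separated molecules at B3LYP/6-31G(d)//B3LYP-D3(BJ)/def2-SVP in the gas phase. Beside that comes a reaction energy that comes to -20.7 kcal/mol in electronic energy between the separate, relaxed molecules of the two sides at B3LYP/6-31G(d)//B3LYP-D3(BJ)/def2-SVP in the gas phase. From B3LYP-D3(BJ)/def2-SVP to B3LYP/6-31G(d)//B3LYP-D3(BJ)/def2-SVP the barrier, counted from the separated molecules, rises by 8.4 kcal/mol; both barriers are in electronic energy in the gas phase.

The basis set stays as it was for the next single point, and the method changes. This one yields a barrier of 13.6 kcal/mol in electronic energy above the separated molecules at M06-2X/6-31G(d)//B3LYP-D3(BJ)/def2-SVP in the gas phase. With it goes a reaction energy that comes to -33.4 kcal/mol in electronic energy between the separate, relaxed molecules of the two sides at M06-2X/6-31G(d)//B3LYP-D3(BJ)/def2-SVP in the gas phase. From B3LYP-D3(BJ)/def2-SVP to M06-2X/6-31G(d)//B3LYP-D3(BJ)/def2-SVP the barrier, counted from the separated molecules, rises by 4.0 kcal/mol; both barriers are in electronic energy in the gas phase.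

Two levels remain, and ωB97X-D/6-311+G(d,p) comes next. Here the computed step has a barrier of 16.3 kcal/mol in electronic energy above the separated molecules at ωB97X-D/6-311+G(d,p)//B3LYP-D3(BJ)/def2-SVP in the gas phase. Its partner is a reaction energy that comes to -30.0 kcal/mol in electronic energy between the separate, relaxed molecules of the two sides at ωB97X-D/6-311+G(d,p)//B3LYP-D3(BJ)/def2-SVP in the gas phase. From B3LYP-D3(BJ)/def2-SVP to ωB97X-D/6-311+G(d,p)//B3LYP-D3(BJ)/def2-SVP the barrier, counted from the separated molecules, rises by 6.7 kcal/mol; both barriers are in electronic energy in the gas phase.

That leaves ωB97M-V/def2-TZVP. The same structures now carry a barrier of 17.1 kcal/mol in electronic energy above the separated molecules at ωB97M-V/def2-TZVP//B3LYP-D3(BJ)/def2-SVP in the gas phase. Next to it stands a reaction energy that comes to -29.4 kcal/mol in electronic energy between the separate, relaxed molecules of the two sides at ωB97M-V/def2-TZVP//B3LYP-D3(BJ)/def2-SVP in the gas phase. From B3LYP-D3(BJ)/def2-SVP to ωB97M-V/def2-TZVP//B3LYP-D3(BJ)/def2-SVP the barrier, counted from the separated molecules, rises by 7.5 kcal/mol; both barriers are in electronic energy in the gas phase.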